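I read the groups off the drawing before anything else. The reactant is `C/[N:9]=[C:3](\N)[N:1](N)[CH2:2]N`. N1 bears an amino group, the methylene carbon C2 and the central carbon C3. C2 carries an amino group of its own. C3 holds a further amino group and a double bond to N9. N9 bears a methyl group. The product is `C[N:9](/[C:3](N)=[N:1]\N)[CH2:2]N`. There C2 sits on N9, and the double bond of C3 goes to N1.

Now the bookkeeping. C2-N1 breaks. C2-N9 forms. N9-C3 drops to a single bond. C3-N1 rises to a double bond. Four atoms take part: C2, N1, C3 and N9. So the reacting atoms close a ring of four at the saddle point. I commit to that and go on.

What would one say from the structures alone? A forecaster tried it blind. The forecaster reasoned that a saturated carbon bridging two nitrogens in a small ring should be costly. It thought the amino group on C2 would soften this by feeding its lone pair into the migrating carbon. It reasoned that the amino group on N1 would help the leaving side, and that the methyl group on N9 would make that nitrogen a keener partner for the incoming carbon. The forecaster argued that charge separation should be penalised with no medium around, so it expected the barrier to stay a serious one. For the geometry it expected both partial bonds to be stretched, with the breaking one the shorter of the two. By bond order it expected the breaking bond to have given up more than the forming bond would have won.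

Now the saddle point itself. How long are the two partial bonds? The calculation gives 2.40 Å for C2-N1 and 2.44 Å for C2-N9 at the transition state. On the breaking bond: the forecast of 2.05 Å for C2-N1 came out 0.35 Å too short. On the forming bond: the forecast of 2.10 Å for C2-N9 came out 0.34 Å too short.

Lengths alone do not tell me how far each bond has come. I need bond orders, and a word on what they are: the bond orders are of Wiberg's kind, in the IAO basis and the charges are IAO charges, at B3LYP-D3(BJ)/def2-SVP on the data set's geometries. The calculation gives a C2-N1 bond order of 0.24 at the transition state and a C2-N9 bond order of 0.22. On how far each has come: C2-N1 has made 76% of its change in bond order, and C2-N9 has made 22% of its change in bond order. On the two changing bonds: the blind forecast that C2-N1 would be further along than C2-N9 at the transition state holds: at the transition state, C2-N1 is further along than C2-N9. Where does that place the saddle point? On average the two forming and breaking bonds stand at 49% of their change in bond order at the transition state, and this is a central transition state.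

What about the backbone of the ring? The calculation gives an N9-C3 bond order of 1.44 at the transition state and a C3-N1 bond order of 1.36. And where does the charge sit? I find C2 with a charge of -0.02 e, N9 with a charge of -0.45 e and N1 with a charge of -0.39 e.

Only now the energies. The convention comes in one line: barriers are counted from the reactant as the data set optimised it on its own; unless something else is named they are given in electronic energy, in the gas phase, at B3LYP-D3/TZVP. The energies are the RGD1 data set's own, at B3LYP-D3/TZVP; the set assigned the saddle point to this reaction with a trained classifier and reports no path followed from it at a DFT level; bond orders and charges are ours, at B3LYP-D3(BJ)/def2-SVP on the data set's geometries. The data set lists this step in the opposite direction: the side told here as the reactant is the one that it lists as the product, and the barrier told here is counted from the data set's own energies of the saddle point and of that side. How high is the climb? The calculation gives a barrier in electronic energy at B3LYP-D3/TZVP in the gas phase (above the reactant as the data set optimised it on its own) that comes to 57.5 kcal/mol. On the height: the blind forecast of 40.0 kcal/mol for the barrier in electronic energy at B3LYP-D3/TZVP in the gas phase (above the reactant as the data set optimised it on its own) came out 17.5 kcal/mol too low. How do the two sides compare? The calculation gives a reaction energy of -1.3 kcal/mol in electronic energy at B3LYP-D3/TZVP in the gas phase (between the molecules of the two sides, each as the data set optimised it on its own). For the way back the calculation gives a reverse barrier in electronic energy at B3LYP-D3/TZVP in the gas phase (above the product as the data set optimised it on its own) that comes to 58.8 kcal/mol.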